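Does a difluoromethyl group on the far side of a ring reach the carbon where the bonds change? The parent reaction is `CS[C:9](=[S:4])[O:3][c:8]1ccccc1>>CS[C:9]([S:4][c:8]1ccccc1)=[O:3]`. Reading it from left to right, the ring carbon C8 passes from oxygen to sulfur: C8-S4 forms and C8-O3 breaks. Around C9, O3-C9 rises to a double bond and C9-S4 drops to a single bond. Reactant and product are isomers, with one ring and one methyl group in each.

The partner reaction starts from `CS[C:9](=[S:4])[O:3][c:8]1ccc(C(F)F)cc1`, which differs in one group only. That group stands on the ring carbon opposite C8. It sits on no atom that gains or loses a bond, and on no neighbour of one.

Two things are open. Does the barrier change at all, and in which direction? And what do the transition states look like in each member?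

The energy convention has to be fixed before any answer: unless something else is named, barriers are counted from the reactant at its lowest located minimum and given in electronic energy, in the gas phase, at ωB97M-V/def2-TZVP//B3LYP-D3(BJ)/def2-SVP. For this pair, going from the hydrogen member to the difluoromethyl member lowers the barrier in electronic energy above the reactant at its lowest located minimum at ωB97M-V/def2-TZVP//B3LYP-D3(BJ)/def2-SVP in the gas phase by 1.4 kcal/mol, from 41.9 kcal/mol to 40.5 kcal/mol.

A barrier gives one number for each member. What has to be known next is how each saddle point is built. The bond orders are of Wiberg's kind, in the IAO basis, at B3LYP-D3(BJ)/def2-SVP. Where on the path does each one stand? In the calculation, the transition state is central in both members.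

The ring carries C8. The bonds to ask about are those at that carbon: C8-S4, then C8-O3. How much of its change has each made, and how evenly do they move? Here the two members are about the same in the mean share of their change in bond order that the two forming and breaking bonds have made, the share of its change in bond order that C8-S4 has made, the share of its change in bond order that C8-O3 has made and the synchronicity, all at the transition state.

How do the two bonds at C8 stand against each other in the substituted ring? The computed answer is that C8-O3 and C8-S4 are about equally far along at the transition state of the difluoromethyl member.

Where does the step end? The reaction energy in electronic energy between the reactant and the product, each at its lowest located minimum at ωB97M-V/def2-TZVP//B3LYP-D3(BJ)/def2-SVP in the gas phase for the hydrogen member, -14.7 kcal/mol, and that for the difluoromethyl member, -14.6 kcal/mol, are about the same.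

How much does the barrier depend on the method that supplies the energy? The hydrogen member has a 40.4 kcal/mol barrier in electronic energy above the reactant at its lowest located minimum at B3LYP-D3(BJ)/def2-SVP in the gas phase for the hydrogen member. The difluoromethyl member has a 39.4 kcal/mol barrier in electronic energy above the reactant at its lowest located minimum at B3LYP-D3(BJ)/def2-SVP in the gas phase for the difluoromethyl member.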